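`C/[N:7]=[C:1](\O)[C:3](C)(C)[CH2:4]C`

Question: what does exchanging the hydroxy group on C1 for a methyl group do to the barrier of this shift of an ethyl group from carbon to nitrogen, and what differs at the two transition states?

Read the structures as drawn. The hydroxy member is `C/[N:7]=[C:1](\O)[C:3](C)(C)[CH2:4]C>>C[N:7]([C:1](O)=[C:3](C)C)[CH2:4]C`, the methyl member `C/[N:7]=[C:1](\C)[C:3](C)(C)[CH2:4]C>>C[N:7]([C:1](C)=[C:3](C)C)[CH2:4]C`. In each reactant C1 is doubly bonded to N7, which bears a methyl group, and singly bonded to C3, a quaternary carbon with two methyl groups and the methylene C4 of an ethyl group. In each product C4 sits on N7. Between the two pictures C3-C4 breaks and C4-N7 forms, while C3-C1 rises to a double bond and C1-N7 drops to a single bond. The four reacting atoms form a ring of four at the transition state. The varied group stands on C1. That atom makes and breaks no bond to C4, but it is bonded to both C3 and N7.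

The forecaster pictured the ethyl group at the saddle point hanging over a polarised unit of three atoms with delocalised electrons. It reasoned that a lone pair on the hydroxy group could donate into that unit while the oxygen pulls density through its single bond to the carbon, so that the group should answer to either sign of developing charge. The methyl group was thought to offer only weak help. The forecaster also argued that the hydroxy group would stabilise the product side, which should pull the saddle point down. One would therefore expect the hydroxy member to have the lower barrier by some margin.

Now an energy is needed: what follows is electronic energy at B3LYP-D3/TZVP in the gas phase wherever nothing else is named, with each barrier counted from the reactant as the data set optimised it on its own. The energies are the RGD1 data set's own, at B3LYP-D3/TZVP; the set assigned each saddle point to its reaction with a trained classifier and reports no path followed from any of them at a DFT level; bond orders and charges are ours, at B3LYP-D3(BJ)/def2-SVP on the data set's geometries. On which barrier is which: the blind forecast that the hydroxy member would have the lower barrier does not hold: the barrier in electronic energy at B3LYP-D3/TZVP in the gas phase (above the reactant as the data set optimised it on its own) for the methyl member, 88.9 kcal/mol, is lower than that for the hydroxy member, 91.8 kcal/mol. The calculation gives the difference plainly: the barrier in electronic energy at B3LYP-D3/TZVP in the gas phase (above the reactant as the data set optimised it on its own) of the hydroxy member lies 2.9 kcal/mol above that of the methyl member. On the size of the gap: the blind forecast of 4.0 kcal/mol for the gap by which the hydroxy member would lie below the other, both barriers taken in electronic energy at B3LYP-D3/TZVP in the gas phase (above the reactant as the data set optimised it on its own), came out 6.9 kcal/mol too large.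

Next the two transition states, for which by bond order is meant the Wiberg bond order in the IAO basis, by charge the IAO charge, at B3LYP-D3(BJ)/def2-SVP on the data set's geometries. The two bonds to ask about are those to the migrating carbon. In the calculation C3-C4 is further along than C4-N7 at the transition state of the hydroxy member, and C3-C4 is further along than C4-N7 at the transition state of the methyl member. By the calculation the transition state is central in both members, and the two members are about the same in the mean share of their change in bond order that the two forming and breaking bonds have made and the synchronicity, all at the transition state.

The charges on the reacting atoms come next, beginning with the migrating carbon. The calculation finds that the charge on C4 at the transition state of the methyl member, -0.15 e, is more negative than that at the transition state of the hydroxy member, -0.12 e. At the carbon that gives up the ethyl group, it finds that the charge on C3 at the transition state of the methyl member, -0.12 e, is more positive than that at the transition state of the hydroxy member, -0.18 e. At the nitrogen that receives it, the calculation finds that the charge on N7 at the transition state of the methyl member, -0.25 e, is more positive than that at the transition state of the hydroxy member, -0.30 e.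

For the two sides of the step the calculation gives this comparison: the reaction energy in electronic energy at B3LYP-D3/TZVP in the gas phase (between the molecules of the two sides, each as the data set optimised it on its own) for the methyl member, 11.5 kcal/mol, is lower than that for the hydroxy member, 16.0 kcal/mol. At this level, and relative to the reactant, the forecaster's guess that the hydroxy group would stabilise the product side does not hold.

Which charge goes with the barrier in this pair?

In this pair the lower barrier in electronic energy at B3LYP-D3/TZVP in the gas phase goes with the less negative charge on N7 at the transition state.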